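Let's put the step on the board: `C[S@:9](=O)[O:5][CH2:1][C:7]#[C:8]C1OCCO1>>C[S@:9](=O)(=[O:5])[C:8](C1OCCO1)=[C:7]=[CH2:1]`.

We begin with what sits where. C1 is a methylene end, and it holds O5. O5 links to S9, which also carries a methyl group and a second oxygen. On its other side C1 joins C7, and C7 shares a triple bond with C8. C8 carries a ring with two oxygens, attached through the ring carbon that lies between them.

Now we compare the two sides of the arrow. C8-S9 forms and C1-O5 breaks. C7-C1 rises to a double bond, and O5-S9 rises to a double bond as well. C8-C7 is drawn as a triple bond on the left and as a double bond on the right.

As drawn, from left to right, this step is a [2,3] rearrangement of a propargyl sulfinate to an allenyl sulfone.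

At the saddle point the reacting atoms form a ring of five atoms: C1, O5, S9, C8 and C7. That saddle point and the minima on both sides were optimised at B3LYP-D3(BJ)/def2-SVP, and every other level we use is a single point on those geometries.

We have three questions for the board. How high is this saddle point at each level? What reaction energy does each level give? And how large is the shift in the barrier from the geometry's own level to each of the others?

Read every energy as electronic energy at B3LYP-D3(BJ)/def2-SVP in the gas phase unless the sentence names something else, and every barrier as measured from the reactant at its lowest located minimum.

We start from the geometry's own level, where the calculation arrives at a barrier of 28.2 kcal/mol at B3LYP-D3(BJ)/def2-SVP in the gas phase, in electronic energy, above the reactant at its lowest located minimum. Our first single point comes out at a barrier of 25.1 kcal/mol at M06-2X/def2-TZVP//B3LYP-D3(BJ)/def2-SVP in the gas phase, in electronic energy, above the reactant at its lowest located minimum. The second single point yields a barrier of 16.4 kcal/mol at PBE0-D3(BJ)/def2-TZVP//B3LYP-D3(BJ)/def2-SVP in the gas phase, in electronic energy, above the reactant at its lowest located minimum.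

Now we turn to the product end of the path, in the same order of levels. The geometry's own level gives a -2.8 kcal/mol reaction energy at B3LYP-D3(BJ)/def2-SVP in the gas phase, in electronic energy, between the reactant and the product, each at its lowest located minimum. Our first single point brings a -12.8 kcal/mol reaction energy at M06-2X/def2-TZVP//B3LYP-D3(BJ)/def2-SVP in the gas phase, in electronic energy, between the reactant and the product, each at its lowest located minimum. With the second single point we have a -20.0 kcal/mol reaction energy at PBE0-D3(BJ)/def2-TZVP//B3LYP-D3(BJ)/def2-SVP in the gas phase, in electronic energy, between the reactant and the product, each at its lowest located minimum.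

That leaves the shifts in the barrier, and we take the same two single points in turn. From B3LYP-D3(BJ)/def2-SVP to M06-2X/def2-TZVP//B3LYP-D3(BJ)/def2-SVP the barrier, counted from the reactant at its lowest located minimum, falls by 3.1 kcal/mol; both barriers are in electronic energy in the gas phase. For the second single point, from B3LYP-D3(BJ)/def2-SVP to PBE0-D3(BJ)/def2-TZVP//B3LYP-D3(BJ)/def2-SVP the barrier, counted from the reactant at its lowest located minimum, falls by 11.8 kcal/mol; both barriers are in electronic energy in the gas phase.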